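I start with what is drawn. The reactant is `CS/[CH:1]=[CH:9]/[O:5][CH2:2][CH:7]=[CH2:3]`. C1 carries a methylthio group and has a double bond to C9. C9 carries O5. O5 is joined to the methylene carbon C2. C2 is joined to C7, and C7 has a double bond to the terminal methylene carbon C3. The allyl piece carries nothing else. Walking the chain from C1 gives C9, O5, C2, C7 and C3. So the two ends of that chain are the atoms that must meet.

Now I write down the changes. Drawn for the boat path, the step is `CS/[CH:1]=[CH:9]/[O:5][CH2:2][CH:7]=[CH2:3]>>CS[C@@H:1]([CH2:3][CH:7]=[CH2:2])[CH:9]=[O:5]`. C1-C3 forms. O5-C2 breaks. C9-O5 rises to a double bond. C2-C7 rises to a double bond. C1-C9 drops to a single bond. C7-C3 drops to a single bond. I am sure of that list, and it serves for both paths.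

So where is the fork? It lies in the shape of the transition state. The reacting atoms form a ring of six atoms there, a boat on one path and a chair on the other. The boat path ends at `[CH2:2]=[CH:7][CH2:3][C@@H:1]([CH:9]=[O:5])SC`. The chair path ends at `[CH2:2]=[CH:7][CH2:3][C@H:1]([CH:9]=[O:5])SC`. These two products are mirror images, but the hand drawn at C1 is arbitrary, as each path gives both enantiomers.

What would one expect from the structures alone? The forecaster reasoned that the methylthio group on C1 would sit away from the ring in the chair. It reasoned that in the boat the same group would be forced toward eclipsed bonds of the ring. It expected that the bare allyl piece would do nothing to invert that ordering. The forecaster expected that the chair path would have the lower barrier. The forecaster guessed a figure for the gap as well.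

Energies come in here. The level is ωB97M-V/def2-TZVP//B3LYP-D3(BJ)/def2-SVP in the gas phase and the energies are given in electronic energy, unless something else is named; a barrier is counted from the reactant at its lowest located minimum. Now the ordering of the two paths: the blind forecast that the chair path would have the lower barrier holds: the barrier in electronic energy above the reactant at its lowest located minimum at ωB97M-V/def2-TZVP//B3LYP-D3(BJ)/def2-SVP in the gas phase on the chair path, 32.9 kcal/mol, is lower than that on the boat path, 37.9 kcal/mol. The blind forecast of 5.0 kcal/mol for the gap by which the chair path would lie below the other, both barriers taken in electronic energy above the reactant at its lowest located minimum at ωB97M-V/def2-TZVP//B3LYP-D3(BJ)/def2-SVP in the gas phase, came out exactly right, which counts as a hit.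

Next I go to each saddle point and look at the two bonds that are drawn as made or broken. Bond orders are Wiberg bond orders in the IAO basis, at B3LYP-D3(BJ)/def2-SVP. I take the boat. The optimised structure has C1-C3 at 2.51 Å and O5-C2 at 2.04 Å at the boat transition state. In that structure, C1-C3 has made 24% of its change in bond order, and O5-C2 has made 64% of its change in bond order. At the boat transition state, C1-C3 is less advanced than O5-C2.

Now the chair. The calculation locates C1-C3 at 2.39 Å and O5-C2 at 1.98 Å at the chair transition state. Here C1-C3 has made 29% of its change in bond order, and O5-C2 has made 58% of its change in bond order. At the chair transition state, C1-C3 is less advanced than O5-C2.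

Time to commit to a verdict on the pair. The chair path is favoured over the boat path, of the paths computed, and the barrier in electronic energy above the reactant at its lowest located minimum at ωB97M-V/def2-TZVP//B3LYP-D3(BJ)/def2-SVP in the gas phase of the chair path lies 5.0 kcal/mol below that of the boat path. One further pair of barriers is worth a look. The barrier in electronic energy above the reactant at its lowest located minimum at B3LYP-D3(BJ)/def2-SVP in the gas phase on the chair path, 26.5 kcal/mol, is lower than that on the boat path, 30.1 kcal/mol.

Then the far end of the step, the two products. The reaction energy in electronic energy between the separate, relaxed molecules of the two sides at ωB97M-V/def2-TZVP//B3LYP-D3(BJ)/def2-SVP in the gas phase on the boat path, -18.4 kcal/mol, and that on the chair path, -18.4 kcal/mol, are about the same. Where do the saddle points stand along their paths? The transition state is central in both paths.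

I set the two saddle points side by side now, one bond at a time. The share of its change in bond order that O5-C2 has made at the boat transition state, 64%, is larger than that at the chair transition state, 58%. The share of its change in bond order that C1-C3 has made at the boat transition state, 24%, and that at the chair transition state, 29%, are about the same. In length, O5-C2 at the chair transition state, 1.98 Å, is shorter than that bond at the boat transition state, 2.04 Å.

Does the C1-C3 distance at the transition state go along with the barrier?

In this pair the lower barrier in electronic energy above the reactant at its lowest located minimum at ωB97M-V/def2-TZVP//B3LYP-D3(BJ)/def2-SVP in the gas phase goes with the shorter C1-C3 distance at the transition state.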